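Rings of five and seven members share a bond in `COc1ccccc1Oc1ccc([C@H]2S[C@@H](C)C(=O)[NH:4][c:7]3c2c(C)[n:1][n:8]3-[c:5]2[cH:2]ccc[c:3]2[CH3:9])cc1`: the five-membered ring has the adjacent nitrogens N1 and N8, and its atom C7 carries the amide nitrogen of the seven-membered ring, which also holds a sulfur atom. N8 is bonded to C5 of a benzene ring. On the far side of the seven-membered ring, a phenyl ring leads through an ether oxygen to a methoxy-bearing benzene ring. In `C[c:14]1c2cc(Cl)cc(Cl)c2[o:15][c:11]1-[c:13]1[n:10](-[c:12]2ccccc2)nc(C(=O)NN)[cH:16]1` a benzene ring with two chlorine atoms is fused to a five-membered ring containing O15, and C11 of that ring is bonded to C13 of a second five-membered ring with adjacent nitrogens, which also carries a carbonyl group ending in a hydrazine unit. Each axis has a ring with adjacent nitrogens at one end and a methyl group beside it. The axes differ in their atoms: N8-C5 runs from a ring nitrogen to a carbon of a six-membered ring, whereas C13-C11 joins carbon to carbon between two five-membered rings. In each the step is a rotation about the bond between two aromatic rings, by way of the flat form. All of this is for the gas phase, in electronic energy, with barriers taken from the minimum where the turn starts. The neural network potential OrbMol v2 stands in for ωB97M-V/def2-TZVPD throughout; each barrier comes from one starting conformer only. One saddle point was located for each; other ways were not computed.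

Around N8-C5 of molecule A, C7 belongs to a fused ring, N1 is bare, C3 bears a methyl group and C2 bears a hydrogen. Going through the plane brings C7 of molecule A past C2 and N1 past C3. The two minima of molecule A lie 0.2 kcal/mol apart, too little to call one the lower. The turn crosses a saddle point 7.8 kcal/mol above the start for molecule A. The twist about N8-C5 of molecule A reads 3° at the transition state, against about 60° in the form it leaves and about 60° in the form it reaches. The torsion C7-N8-C5-C3 of molecule A is 177° at the transition state. H4 is the amide hydrogen attached beside C7. H4···H2 of molecule A closes to 2.06 Å at the transition state. On the opposite edge, H9 belongs to the methyl carbon. N1···H9 of molecule A at 2.50 Å is the closest contact on its side at the transition state. N8-C5 of molecule A goes from 1.42 Å in the form it leaves to 1.43 Å at the transition state and to 1.42 Å in the form it reaches. At the transition state the angle N1-N8-C5 of molecule A comes to 119°; it is 121° in the form it leaves and 121° in the form it reaches.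

Next to the axis of molecule B, N10 bears an aryl ring, C16 bears a hydrogen, C14 bears a methyl group and O15 is bare. At the transition state N10 of molecule B faces O15 and C16 faces C14. The two minima of molecule B lie 0.1 kcal/mol apart, too little to call one the lower. The path here passes over a 2.0 kcal/mol barrier for molecule B. The twist about C13-C11 of molecule B moves from about 45° through 1° at the transition state to about 45°. The group joined through N10-C12 of molecule B turns along with it. C12 is the phenyl carbon attached to N10. At the transition state C12···O15 of molecule B is down to 2.77 Å.

From molecule B to molecule A the barrier goes up by 5.8 kcal/mol. These are different molecules, so a gap between them need not come from the axis or ring alone.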